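The bonds to be made and broken carry their atom labels in the reaction as drawn: `C[C@:7]12C(CO)=[CH:8][C@H:1]([N:9]=[N:10]1)[N:5]=[N:6]2>>C[c:7]1c(CO)[cH:8][cH:1][n:9][n:10]1.[N:5]#[N:6]`. As drawn, from left to right, this step is a retro-Diels-Alder loss of dinitrogen from the bicyclic adduct of an azine and an alkyne. Two bonds break, C7-N6 and N5-C1. On the left stands one molecule, `C[C@:7]12[N:6]=[N:5][C@H:1]([CH:8]=C1CO)[N:9]=[N:10]2`, a bicycle whose bridgehead carbons are C1 and C7, and these two bonds tie the bridge of N5 and N6 to those bridgeheads. The right side holds two molecules. N5 and N6 make up the dinitrogen `[N:5]#[N:6]`, in which N6-N5 rises from a double bond to a triple bond. The remaining atoms make up `C[c:7]1[n:10][n:9][cH:1][cH:8]c1CO`, a pyridazine: a six-membered ring of four carbons and the adjacent nitrogens N9 and N10. The product side joins no pair of atoms that was unbonded in the reactant, and its new bonding lies in the bond orders of the ring. Written in the Kekulé form with double bonds at C7-N10 and C1-N9, those two bonds rise to double bonds and N9-N10 drops to a single bond. C1-C8 gains double-bond character in the new ring. At the reacting atoms, C7 carries a methyl group and C1 a hydrogen. The hydroxymethyl group stands on the ring carbon between C7 and C8. Throughout this class one molecule becomes two; for both reaction energies the reactant side's energy is taken off the product side's: a difference between the separate, relaxed molecules of the two sides; the level is B3LYP-D3(BJ)/def2-SVP in the gas phase, for geometries and harmonic frequencies too. For this step the calculation gives a reaction energy of -58.7 kcal/mol in electronic energy and of -61.2 kcal/mol with zero-point energy: its correction is -2.5 kcal/mol. The correction is a change in zero-point energy, the energy that every vibration keeps even at absolute zero: where one molecule splits, some of its vibrations turn into translation and rotation of the two parts, which takes from the product side's zero-point energy. Class aside, over 8,900 computed steps in which one molecule becomes two, none larger than 27 non-hydrogen atoms, the middle one of the corrections is -3.7 kcal/mol; four in five stay between -5.0 kcal/mol and -2.4 kcal/mol; so the rule by the count of molecules reads, for a step of no known class: its electronic reaction energy less 3.7 kcal/mol, with 1.3 kcal/mol as the margin. Narrowed to this class (54 counted steps) the median correction is -2.4 kcal/mol and four in five fall between -2.5 kcal/mol and -2.2 kcal/mol; this step lies at the lower end of that range. The reaction energy with zero-point energy of a further step of this class is estimated as its electronic reaction energy less 2.4 kcal/mol, the margin being 0.2 kcal/mol, that range's farthest reach from its median, which covers at least four in five of the counted steps; the two margins come from how far the corrections scatter; the error of the level itself is in neither. On this step, by the count of molecules alone, -58.7 kcal/mol less 3.7 kcal/mol gives -62.4 kcal/mol, which lies 1.2 kcal/mol from the computed -61.2 kcal/mol: inside the count's margin of 1.3 kcal/mol. By the class's rule the estimate is -58.7 kcal/mol less 2.4 kcal/mol, or -61.1 kcal/mol: a gap of 0.1 kcal/mol to the computed -61.2 kcal/mol, inside that rule's margin of 0.2 kcal/mol; the nearer estimate is the class's.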